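`n1c(Cl)ccc(C(=O)N(c2[c:6]c(-c3ccc(C)cc3)[nH]n2)C[CH:5]=[CH2:7])c1`

The bonds to watch are C5-C6 and C7-C5 in this reaction: `n1c(Cl)ccc(C(=O)N(c2[c:6]c(-c3ccc(C)cc3)[nH]n2)C[CH:5]=[CH2:7])c1>>c12N(C[C@H:5]([CH2:7])[c:6]1c([nH]n2)-c1ccc(C)cc1)C(c1cnc(Cl)cc1)=O`. C5-C6 forms, and C7-C5 falls to a single bond. What happens here is an attack of an aryl radical on an allyl group that makes a five-membered ring.

What I look at next is what hangs on those atoms. C6 is the ring carbon that carries the radical, with the carbon bearing the methylphenyl group on one side and the carbon bearing the amide nitrogen on the other. C5 is the inner alkene carbon of the allyl group. Three atoms link C5 to C6 in the reactant: the allyl methylene, the amide nitrogen and that ring carbon. The amide nitrogen also carries the chloropyridine carbonyl group. C7 is the terminal alkene carbon, and in the product it lies outside the new ring as a methylene radical.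

Before I put a step like this in a plan, I have a few questions. How close are C5 and C6 at the saddle? How much has C7-C5 stretched there? What is the barrier, and where does the step finish?

The transition state has C5-C6 of length 2.27 Å at the transition state and C7-C5 at 1.35 Å at the saddle. The alkene in the reactant shows C7-C5 of length 1.32 Å at the reactant end. The product shows C7-C5 of length 1.48 Å at the end of the path and C5-C6 at 1.51 Å at the end of the path.

On energy, barriers start from the path's first minimum, in gas-phase electronic energy. OrbMol v2 (a neural network potential) gave structures and energies. This ring closure has a barrier of 3.0 kcal/mol. The whole step comes with a reaction energy that comes to -33.4 kcal/mol from one end of the path to the other. The path was traced from a single starting conformer. The potential was trained to match ωB97M-V with def2-TZVPD.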